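Given `C[C:8](=O)[O:7]/[C:2](C)=[N:5]/CC#N>>C[C:8](=O)[N:5](CC#N)[C:2](C)=[O:7]`, the forecaster pictured the acetyl carbon C8 passing from O7 to N5. As drawn, from left to right, this step is a Mumm rearrangement. In the reactant, C2 carries a methyl group and is double-bonded to N5, O7 joins C2 to C8, and N5 carries the cyanomethyl group. N5-C8 forms and O7-C8 breaks, while C2-O7 rises to a double bond and C2-N5 drops to a single bond. In the product, N5 bears both acetyl groups and the cyanomethyl group.

The forecaster reasoned that the lone pair of N5 would attack C8 and that O7 would let go as the new bond formed, in a single addition-elimination at the acyl carbon. A large driving force was expected, since an amide-type link to the carbonyl carbon would replace an ester-type one and the imine would become a carbonyl. That pull should draw the transition state toward the reactant side, but the forecaster argued that the ring of N5, C8, O7 and C2 would force the two partial bonds to comparable lengths. The forecaster concluded that the transition state would be central. The forecaster reasoned that the cyano group would weaken N5 as a nucleophile and would raise the barrier a little. The forecaster judged that the methyl groups on C2 and C8 would play no part. The forecaster reasoned that the barrier would gain nothing from solvent or catalyst, which would otherwise stabilise charge on the departing oxygen.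

How high is the saddle point? Barriers are counted from the reactant at its lowest located minimum; unless something else is named they are given in electronic energy, in the gas phase, at ωB97M-V/def2-TZVP//B3LYP-D3(BJ)/def2-SVP. The barrier in electronic energy above the reactant at its lowest located minimum in the gas phase, always with the saddle point and the minima on both sides as optimised at B3LYP-D3(BJ)/def2-SVP, comes to 17.3 kcal/mol at B3LYP-D3(BJ)/def2-SVP, 17.9 kcal/mol at B3LYP-D3(BJ)/6-31G(d), 17.7 kcal/mol at B3LYP-D3(BJ)/def2-TZVP, 22.4 kcal/mol at M06-2X/6-311+G(d,p) and 20.2 kcal/mol at ωB97M-V/def2-TZVP. The blind forecast of 27.0 kcal/mol for the barrier in electronic energy above the reactant at its lowest located minimum at ωB97M-V/def2-TZVP//B3LYP-D3(BJ)/def2-SVP in the gas phase came out 6.8 kcal/mol too high. Across the whole step the calculation gives a reaction energy of -15.0 kcal/mol in electronic energy between the separate, relaxed molecules of the two sides at ωB97M-V/def2-TZVP//B3LYP-D3(BJ)/def2-SVP in the gas phase.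

Now the geometry of the saddle point, which carries a single imaginary frequency of 344i cm-1. The bond that breaks starts from O7-C8 at 1.42 Å at the reactant end of the path. The optimised structure then has O7-C8 at 1.80 Å at the transition state. The forecast of 1.80 Å for O7-C8 came out exactly right, which counts as a hit. The bond that forms reaches N5-C8 at 1.43 Å at the product end of the path. Its computed value in the saddle structure is N5-C8 at 1.91 Å at the transition state. The forecast of 1.95 Å for N5-C8 came out 0.04 Å too long, which counts as a hit.

The bonding comes next: the bond orders are of Wiberg's kind, in the IAO basis and the charges are IAO charges, at B3LYP-D3(BJ)/def2-SVP. The two bonds drawn as forming and breaking show a bond order of 0.41 for N5-C8 at the transition state and a bond order of 0.44 for O7-C8. The two bonds at C2 that share the change show a bond order of 1.35 for C2-O7 and a bond order of 1.50 for C2-N5. N5-C8 stands at 38% of its change in bond order, and O7-C8 stands at 51% of its change in bond order. The two forming and breaking bonds have made 45% of their change in bond order on average, with a synchronicity of 0.85 at the transition state. The blind forecast that the transition state would be central holds: this is a central transition state.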